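The question: for the step `COC(=O)[C:4]#[N+:8][S-:2].CO/[CH:7]=[CH:3]/C=O>>COC(=O)[C:4]1=[N:8][S:2][C@@H:3](C=O)[C@@H:7]1OC`, how high is the barrier at each level of theory, and how far does it lie from the barrier at the level of the geometry?

Two bonds have to form, C4-C7 and S2-C3. None has to break: C7-C3 drops to a single bond, and C4-N8 goes from a triple to a double bond. The product is a five-membered ring of C4, N8, S2, C3 and C7, with the ester group on C4, the formyl group on C3 and the methoxy group on C7. The step drawn here, read from left to right, is a 1,3-dipolar cycloaddition of a nitrile sulfide to an alkene.

The saddle point and the minima on both sides were optimised at B3LYP-D3(BJ)/def2-SVP, and every other level here is a single point on those structures. So two things are open. What are the barrier and the reaction energy at the level of the optimisation? And what does each further level make of the same structures?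

Start with the level of the optimisation. Energies are given in electronic energy at B3LYP-D3(BJ)/def2-SVP in the gas phase, unless something else is named, and a barrier is counted from the separated molecules. The calculation gives a barrier in electronic energy above the separated molecules at B3LYP-D3(BJ)/def2-SVP in the gas phase that comes to 4.3 kcal/mol. Beside it stands a reaction energy of -36.3 kcal/mol in electronic energy between the separate, relaxed molecules of the two sides at B3LYP-D3(BJ)/def2-SVP in the gas phase.

Now the single points, one functional after another. The first of them has a barrier in electronic energy above the separated molecules at B3LYP/6-31G(d)//B3LYP-D3(BJ)/def2-SVP in the gas phase that comes to 14.8 kcal/mol. Going from B3LYP-D3(BJ)/def2-SVP to B3LYP/6-31G(d)//B3LYP-D3(BJ)/def2-SVP, in electronic energy in the gas phase, raises the barrier, counted from the separated molecules, by 10.5 kcal/mol. The step there shows a reaction energy of -28.6 kcal/mol in electronic energy between the separate, relaxed molecules of the two sides at B3LYP/6-31G(d)//B3LYP-D3(BJ)/def2-SVP in the gas phase.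

What happens if the basis set of the optimisation stays and the functional changes? This single point has a barrier in electronic energy above the separated molecules at PBE0-D3(BJ)/def2-SVP//B3LYP-D3(BJ)/def2-SVP in the gas phase that comes to 3.2 kcal/mol. Going from B3LYP-D3(BJ)/def2-SVP to PBE0-D3(BJ)/def2-SVP//B3LYP-D3(BJ)/def2-SVP, in electronic energy in the gas phase, lowers the barrier, counted from the separated molecules, by 1.1 kcal/mol. With that barrier comes a reaction energy of -44.9 kcal/mol in electronic energy between the separate, relaxed molecules of the two sides at PBE0-D3(BJ)/def2-SVP//B3LYP-D3(BJ)/def2-SVP in the gas phase.

A further functional arrives with a further basis set. Its single point has a barrier in electronic energy above the separated molecules at M06-2X/6-311+G(d,p)//B3LYP-D3(BJ)/def2-SVP in the gas phase that comes to 9.1 kcal/mol. Going from B3LYP-D3(BJ)/def2-SVP to M06-2X/6-311+G(d,p)//B3LYP-D3(BJ)/def2-SVP, in electronic energy in the gas phase, raises the barrier, counted from the separated molecules, by 4.8 kcal/mol. For the step as a whole there is a reaction energy of -42.0 kcal/mol in electronic energy between the separate, relaxed molecules of the two sides at M06-2X/6-311+G(d,p)//B3LYP-D3(BJ)/def2-SVP in the gas phase.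

The final two levels share one functional and differ in basis set. The first of the pair has a barrier in electronic energy above the separated molecules at ωB97X-D/6-311+G(d,p)//B3LYP-D3(BJ)/def2-SVP in the gas phase that comes to 10.9 kcal/mol. Going from B3LYP-D3(BJ)/def2-SVP to ωB97X-D/6-311+G(d,p)//B3LYP-D3(BJ)/def2-SVP, in electronic energy in the gas phase, raises the barrier, counted from the separated molecules, by 6.6 kcal/mol. The step there shows a reaction energy of -41.4 kcal/mol in electronic energy between the separate, relaxed molecules of the two sides at ωB97X-D/6-311+G(d,p)//B3LYP-D3(BJ)/def2-SVP in the gas phase.

The second of the pair has a barrier in electronic energy above the separated molecules at ωB97X-D/def2-TZVP//B3LYP-D3(BJ)/def2-SVP in the gas phase that comes to 12.4 kcal/mol. Going from B3LYP-D3(BJ)/def2-SVP to ωB97X-D/def2-TZVP//B3LYP-D3(BJ)/def2-SVP, in electronic energy in the gas phase, raises the barrier, counted from the separated molecules, by 8.2 kcal/mol. Beside it stands a reaction energy of -40.5 kcal/mol in electronic energy between the separate, relaxed molecules of the two sides at ωB97X-D/def2-TZVP//B3LYP-D3(BJ)/def2-SVP in the gas phase.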